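The first thought on seeing the structures is of an open chain closing on itself: `C[C:7](=[C:6](O)O)/[C:1](C)=[CH:8]\C>>C[C:7]1=[C:1](C)[CH:8](C)[C:6]1(O)O`. In the reactant, C6 carries two hydroxy groups and is doubly bonded to C7. C7 and C1 each carry a methyl group, and C1 is doubly bonded to C8, which bears one methyl group and one hydrogen. In the drawn product, C6 and C8 are joined, and the four carbons C6, C7, C1 and C8 make up a four-membered ring. C6-C8 forms as the new bond, C7-C1 rises to a double bond, and C6-C7 and C1-C8 each drop to a single bond.

The forecaster reasoned that this was a thermal four-electron electrocyclic ring closure of an open diene. It argued that closing a four-membered ring and giving up conjugation would both cost energy. The closure should therefore run uphill. The forecaster reasoned that the methyl groups on C7 and C1 would make the reactive s-cis geometry less costly and so trim the barrier. The methyl group on C8 was thought to add a little resistance as it rotated. The forecaster judged the two hydroxy groups on C6 to be strong pi donors. It expected one of them to rotate inward and the other outward in a conrotatory closure, so that the stabilisation gained would be modest. The forecaster concluded that the barrier would sit somewhat below that of the unsubstituted diene. The forecaster expected the forming bond to be shorter at the saddle point than in the symmetric parent, because an uphill closure would push the saddle point toward the product. It concluded that the transition state would be late.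

The calculation begins with the energies. The level is M06-2X/def2-TZVP//B3LYP-D3(BJ)/def2-SVP in the gas phase and the energies are given in electronic energy, unless something else is named; a barrier is counted from the minimum at the reactant end of the path. The path runs in one stage. The closure carries a reaction energy in electronic energy between the minima at the two ends of the path at M06-2X/def2-TZVP//B3LYP-D3(BJ)/def2-SVP in the gas phase that comes to 4.7 kcal/mol. The next question is how high the saddle point stands, and three methods are available to answer it. The barrier in electronic energy above the minimum at the reactant end of the path in the gas phase, always with the saddle point and the minima on both sides as optimised at B3LYP-D3(BJ)/def2-SVP, comes to 43.4 kcal/mol at B3LYP-D3(BJ)/def2-SVP, 45.5 kcal/mol at ωB97M-V/def2-TZVP and 47.6 kcal/mol at M06-2X/def2-TZVP. The blind forecast of 38.0 kcal/mol for the barrier in electronic energy above the minimum at the reactant end of the path at M06-2X/def2-TZVP//B3LYP-D3(BJ)/def2-SVP in the gas phase lies 9.6 kcal/mol under the calculated value.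

Attention now moves to the geometry of the new ring bond. The closed ring has a C6-C8 distance of 1.59 Å at the product end of the path. The optimised saddle point has a C6-C8 distance of 2.26 Å at the transition state. The forecast of 2.12 Å for C6-C8 is 0.14 Å shorter than the calculated value and counts as a hit.

Electron distribution and bonding can be followed along the same path. The bond orders are of Wiberg's kind, in the IAO basis and the charges are IAO charges, at B3LYP-D3(BJ)/def2-SVP. For the terminus with the two hydroxy groups, the calculation gives C6 with a charge of 0.39 e at the reactant end of the path and C6 with a charge of 0.40 e at the transition state. The terminus with the methyl group has C8 with a charge of -0.14 e at the reactant end of the path and C8 with a charge of -0.20 e at the transition state. The bond between the two termini appears with C6-C8 with a bond order of 0.41. C6-C8 has covered 43% of the way to its product bond order. The chain that links the termini has C6-C7 with a bond order of 1.24, C7-C1 with a bond order of 1.47 and C1-C8 with a bond order of 1.35. On the position of the saddle point along the path, the blind forecast that the transition state would be late does not hold: the saddle point is central.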